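Notes for later: the groups at the reacting atoms in `Oc1ccc(/[C:11]([CH:4]=[CH2:8])=[CH:9]/[CH:1]=[CH:7]\[CH3:3])cc1>>Oc1ccc([C:11](=[CH:4]/[CH3:8])/[CH:9]=[CH:1]\[CH:7]=[CH2:3])cc1` are a methyl carbon, C3, at one end of a carbon chain, a terminal methylene, C8, at the other end, and a para-hydroxyphenyl ring on C11, partway along. The step drawn here, read from left to right, is a [1,7]-sigmatropic hydrogen shift.

The reactant is an open-chain triene with the aryl ring as a branch. Walking the chain from the methyl end gives C3, C7, C1, C9, C11, C4, C8: seven carbons, with double bonds at C7-C1, C9-C11 and C4-C8 and single bonds between them. C7, C1, C9 and C4 each bear one hydrogen and nothing else beyond their chain neighbours. C11 bears no hydrogen; the aryl ring takes that place. C3 bears three hydrogens, and H3 is the one that moves. C8 bears two. As drawn, C3 and C9 stand cis across the C7-C1 double bond, and C1 and C4 stand cis across the C9-C11 double bond.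

Now the changes. H3-C3 breaks and H3-C8 forms, so H3 leaves one chain end and arrives on the other. C3-C7 rises to a double bond, C1-C9 rises to a double bond and C11-C4 rises to a double bond. C7-C1 drops to a single bond, C9-C11 drops to a single bond and C4-C8 drops to a single bond. The ring and the hydroxyl group take no part and are drawn alike on both sides.

What is new in the product: a terminal methylene at C3, a methyl carbon at C8 that bears H3, and C11 doubly bonded to C4, with the aryl ring still on it.

Counted from the reactant at its lowest located minimum: electronic energies, gas phase, geometries from B3LYP-D3(BJ)/def2-SVP throughout. At M06-2X/def2-TZVP this step's barrier is 26.3 kcal/mol, at ωB97M-V/def2-TZVP 27.8 kcal/mol: a move by +1.5 kcal/mol. The class's own record, 151 steps computed alike: a median move of +1.4 kcal/mol, eight of ten from +1.0 kcal/mol to +1.9 kcal/mol: this step lies inside that span. Add the class's median to a barrier at M06-2X/def2-TZVP: in eight of ten or more of these steps the sum lay within 0.5 kcal/mol of the barrier at ωB97M-V/def2-TZVP; on a next step of the class allow for as much. Tried on this step: 27.7 kcal/mol expected, 27.8 kcal/mol found at ωB97M-V/def2-TZVP: off by 0.1 kcal/mol, inside the allowance.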